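I start with the ring of atoms in which the bonds change, and for that I need the step as drawn: `COC(=O)[C:5](S(C)(=O)=O)=[N+:4]=[N-:3].C[C:6]#[C:2]Br>>COC(=O)[C@@:5]1(S(C)(=O)=O)[N:4]=[N:3][C:2](Br)=[C:6]1C`. At the saddle point the reacting atoms form a ring of five: C5, N4, N3, C2 and C6. As drawn, from left to right, this step is a 1,3-dipolar cycloaddition of a diazo compound to an alkyne.

I read the structures atom by atom. C5 carries the ester group and the methylsulfonyl group. N4 has a formal plus charge and N3 a formal minus charge. On the other partner, C6 carries the methyl group and C2 carries the bromine. Two bonds form: C5-C6 and N3-C2. C5-N4 drops to a single bond. C6-C2, a triple bond in the alkyne, is a double bond in the product. As drawn, the product holds a ring of five atoms.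

Now the geometry. The saddle point and the minima on both sides were optimised at B3LYP-D3(BJ)/def2-SVP, and every other level here is a single point on those structures. That leaves three questions. How high is the saddle point above the two separated molecules? How much energy does the step release? And how far does each number differ when I change the level and leave the structures alone?

I fix the convention now. Unless the sentence names something else, read every energy as electronic energy at B3LYP-D3(BJ)/def2-SVP in the gas phase and every barrier as measured from the separated molecules.

I begin with the level of the geometry. The step has a barrier that comes to 15.7 kcal/mol in electronic energy above the separated molecules at B3LYP-D3(BJ)/def2-SVP in the gas phase. It also has a reaction energy of -55.1 kcal/mol in electronic energy between the separate, relaxed molecules of the two sides at B3LYP-D3(BJ)/def2-SVP in the gas phase. Those are my two reference numbers.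

Next I change the basis set alone. The calculation gives a barrier that comes to 19.8 kcal/mol in electronic energy above the separated molecules at B3LYP-D3(BJ)/def2-TZVP//B3LYP-D3(BJ)/def2-SVP in the gas phase. For the two sides of the step I get a reaction energy of -45.3 kcal/mol in electronic energy between the separate, relaxed molecules of the two sides at B3LYP-D3(BJ)/def2-TZVP//B3LYP-D3(BJ)/def2-SVP in the gas phase. How far is that barrier from my reference? Set against B3LYP-D3(BJ)/def2-SVP, B3LYP-D3(BJ)/def2-TZVP//B3LYP-D3(BJ)/def2-SVP raises the barrier, counted from the separated molecules, by 4.1 kcal/mol; both barriers are in electronic energy in the gas phase.

Now I go back to the first basis set and change the functional. This single point yields a barrier that comes to 16.5 kcal/mol in electronic energy above the separated molecules at PBE0-D3(BJ)/def2-SVP//B3LYP-D3(BJ)/def2-SVP in the gas phase. The two sides are separated by a reaction energy of -61.7 kcal/mol in electronic energy between the separate, relaxed molecules of the two sides at PBE0-D3(BJ)/def2-SVP//B3LYP-D3(BJ)/def2-SVP in the gas phase. I check this one against the reference too. Set against B3LYP-D3(BJ)/def2-SVP, PBE0-D3(BJ)/def2-SVP//B3LYP-D3(BJ)/def2-SVP moves the barrier, counted from the separated molecules, by 0.8 kcal/mol: the two values count as about the same; both barriers are in electronic energy in the gas phase.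

One level remains, and it differs from the level of the geometry in both functional and basis set. Here I find a barrier that comes to 20.2 kcal/mol in electronic energy above the separated molecules at M06-2X/6-31G(d)//B3LYP-D3(BJ)/def2-SVP in the gas phase. Beside it stands a reaction energy of -55.6 kcal/mol in electronic energy between the separate, relaxed molecules of the two sides at M06-2X/6-31G(d)//B3LYP-D3(BJ)/def2-SVP in the gas phase. One last check against the reference. Set against B3LYP-D3(BJ)/def2-SVP, M06-2X/6-31G(d)//B3LYP-D3(BJ)/def2-SVP raises the barrier, counted from the separated molecules, by 4.5 kcal/mol; both barriers are in electronic energy in the gas phase.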